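`CC[N:8]=[N+:2]=[N-:4].C/[CH:6]=[CH:1]/[N+](=O)[O-]>>CC[N:8]1[N:2]=[N:4][C@@H:6](C)[C@@H:1]1[N+](=O)[O-]`

`CC[N:8]=[N+:2]=[N-:4].C/[CH:1]=[CH:6]/C>>CC[N:8]1[N:2]=[N:4][C@@H:6](C)[C@@H:1]1C`

The two reactions drawn here belong to one class: read from left to right, each is a 1,3-dipolar cycloaddition of an azide to an alkene.

Both reactions start from the same azide, ethyl azide. N8 carries the ethyl group, N2 is the middle nitrogen and N4 is the end nitrogen. Each partner is a trans alkene with its double bond between C1 and C6, and C6 carries a methyl group in both. Two bonds form: N8-C1 and N4-C6. C1-C6 drops to a single bond, and N8-N2 drops to a single bond. N2-N4 is drawn double on both sides of the arrow. No atom leaves either molecule: each pair of partners ends up as one product.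

The one change sits on C1. The nitro member has a nitro group there, and the methyl member has a methyl group there. C1 is itself a reacting atom, the carbon that gains the bond to N8, and the changed group is attached directly to it.

Each product is a five-membered ring made of N8, N2, N4, C6 and C1, with the ethyl group on N8. The nitro member's ring has a nitro group on C1 and a methyl group on C6. The methyl member's ring has a methyl group on each of those two carbons. C1 and C6 are both drawn as stereocentres.

Gaps of 1.0 kcal/mol or less are left uncalled; no structure is optimised anew in the solvent model: the geometries are the gas-phase ones; electronic energy and the level B3LYP-D3(BJ)/def2-SVP hold for every barrier here; for either member a barrier is the height above the separated molecules.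

For the nitro member the barrier in the gas phase is 10.6 kcal/mol, for the methyl member it is 14.7 kcal/mol, a gap of 4.1 kcal/mol with the nitro member as the lower.

In a conductor-like polarizable continuum model of toluene, the nitro member has a barrier of 12.5 kcal/mol and the methyl member one of 15.4 kcal/mol; the nitro member's is the lower by 2.9 kcal/mol.

Set against the gas phase, the conductor-like model of toluene moves the nitro member's barrier by +1.9 kcal/mol and the methyl member's by +0.7 kcal/mol; with its sign, as the methyl member's barrier less the nitro member's, the gap reads +4.1 kcal/mol and then +2.9 kcal/mol: a move of 1.2 kcal/mol.

Taking the counted pairs of the class together, 490 pairs of 505 reactions, the sizes of the moves have these medians: 0.8 kcal/mol for a barrier, 0.3 kcal/mol for a gap; for eight of ten gaps the move is 0.6 kcal/mol or less; where the gap is called in the gas phase, in 278 pairs, the order holds in the conductor-like model of toluene in 253, turns in none and is too close to call in 25; the count holds this pair too.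

If a further pair of this class is in question, the gap in the gas phase carries over to the conductor-like model of toluene as it is, within 0.6 kcal/mol in eight cases of ten; a barrier by itself moves by 0.8 kcal/mol in the median, at least twice as far as a gap (0.3 kcal/mol); none of these numbers says how accurate the continuum model is.

For this pair the gap's move is 1.2 kcal/mol: beyond the 0.6 kcal/mol of eight in ten; the pair's order holds: the nitro member has the lower barrier in the gas phase and in the conductor-like model of toluene.

How often such an estimate holds was counted on some computed cases of the class; for further cases it may hold less often.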